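`[CH2:6]=[N+:2]=[N-:8].CC(=O)[C:9](C)=[CH2:7]`

The alkene carbon C9 carries a methyl group and an acetyl group, and the other alkene carbon, C7, is a methylene end with two hydrogens. The second molecule, diazomethane, has a methylene end as well: C6 carries two hydrogens and is bonded to the central nitrogen N2, which is bonded to the terminal nitrogen N8. As drawn, N2 bears the formal positive charge and N8 the formal negative charge.

Which atoms meet? The reaction as drawn is `[CH2:6]=[N+:2]=[N-:8].CC(=O)[C:9](C)=[CH2:7]>>CC(=O)[C@:9]1(C)[N:8]=[N:2][CH2:6][CH2:7]1`. The drawing joins C6 to C7, the two methylene ends, and N8 to C9, the carbon with the methyl and acetyl groups.

Which bonds change as drawn? Two bonds form: C6-C7 and N8-C9. C6-N2 drops to a single bond, and C7-C9 drops to a single bond. N2-N8 is drawn double on both sides of the arrow. The carbon-oxygen double bond of the acetyl group stands untouched in the drawing.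

What does the product look like? A five-membered ring runs from C9 through N8, N2, C6 and C7 back to C9. The formal charges are gone from both nitrogens. C9 keeps its methyl and acetyl groups and now has four neighbours, none of them hydrogen, and C6 and C7 are the two methylene groups of the ring.

What stands at the saddle point? The reacting atoms form a ring of five atoms there, and in the transition state the carbonyl of the acetyl group is s-cis to the reacting C7-C9 double bond. Both C6-C7 and N8-C9 form in the same step.

How high is the barrier of this step?

No structure was relaxed in a solvent: each number there rests on single points at the gas-phase geometries and is set against the gas phase; energies are electronic, at B3LYP-D3(BJ)/def2-SVP, the barrier counted from the complex of the two partners; 0.5 kcal/mol or less counts as about the same. For this saddle point the calculation finds a barrier of 12.1 kcal/mol in the gas phase. With the conductor-like model, acetonitrile lowers the barrier by 2.0 kcal/mol; toluene lowers it by 1.0 kcal/mol. With SMD, acetonitrile lowers the barrier by 2.2 kcal/mol; toluene lowers it by 1.4 kcal/mol. The conductor-like model and SMD lie within 0.5 kcal/mol of each other in the barrier, for each solvent.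

And what of the five reacting atoms, C6, N2, N8, C7 and C9? By charge is meant the IAO charge. The labelled atoms are C6, N2 and N8 of diazomethane and C7 and C9 of the alkene partner; at them C6-C7 and N8-C9 form, C6-N2 and C7-C9 drop to single bonds, and N2-N8 is drawn double on both sides. At the transition state the labelled atoms bear 0.25 e less charge, signs aside, than at the reactant end of the path. In every 100 steps computed alike whose labelled atoms bear over 0.10 e less charge, signs aside, at the transition state, acetonitrile in the conductor-like model lowers the barrier in 31, raises it in 33 and leaves it about the same in 36: this step belongs to the 31 with the lower barrier; in SMD acetonitrile lowers this step's barrier.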